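At the reactant end of the path, every bond drawn on the left is still in place, so start from the molecule itself: `[O:8]=[N+:5]([O-:4])[C:7]1(C2OCCO2)CCCC[CH2:2]1`. I read it the way I read any substrate at my desk, by finding the ring and then what hangs on it. The ring is a six-membered carbon ring. One ring carbon, C7, holds no hydrogen: it carries a nitro group through C7-N5 and, as a second substituent, a five-membered ring with two oxygens. Next to it in the ring sits C2, a ring methylene, and H2 is one of its two hydrogens. On the nitro group, N5 has the formal positive charge, O4 is drawn with the negative charge and O8 is drawn double-bonded to N5.

The step as drawn is `C1CC[CH2:2][C@@:7](C2OCCO2)([N+:5](=[O:8])[O-:4])C1>>[O:8]=[N:5][OH:4].C1CC[CH:2]=[C:7](C2OCCO2)C1`.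

As drawn, from left to right, this step is a five-centre loss of nitrous acid from a nitroalkane.

Reading across the arrow, one bond forms and two break. H2-O4 forms, H2-C2 breaks and C7-N5 breaks. Trace the chain from H2 through C2, C7 and N5 to O4 and you count five atoms. In the ring on the right, C2-C7 rises to a double bond, and the ring still has six members. The ring with the two oxygens stays on C7, and none of its bonds is among those that change.

For the numbers that come next, unless the sentence names something else, read every energy as electronic energy at B3LYP-D3(BJ)/def2-SVP in the gas phase and every barrier as measured from the minimum at the reactant end of the path. Bond orders are Wiberg bond orders in the IAO basis and charges are IAO charges. Along the path the bonds change in one stage.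

Now look at H2-O4, H2-C2 and C7-N5 at one point on the climb: 26% into the stretch of the path in which the bonds change, the electronic energy at B3LYP-D3(BJ)/def2-SVP in the gas phase stands at 21.2 kcal/mol above the minimum at the reactant end of the path; H2-O4 is 2.07 Å long (bond order 0.03), H2-C2 is 1.10 Å long (0.90), C7-N5 is 1.94 Å long (0.58).

How high is the climb to the transition state? The calculation gives a barrier of 43.4 kcal/mol at B3LYP-D3(BJ)/def2-SVP in the gas phase, in electronic energy, above the minimum at the reactant end of the path. Beside it stands a barrier of 46.9 kcal/mol at ωB97M-V/def2-TZVP//B3LYP-D3(BJ)/def2-SVP in the gas phase, in electronic energy, above the minimum at the reactant end of the path.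

How far have the bond changes come at that summit? Judged by how far the bond changes have come at the transition state, 60% on average (under 40% early, over 60% late), the transition state is central; the per cent of the stretch says where it lies on the way, which is another measure.

Where does the transition state lie, and where do H2-O4, H2-C2 and C7-N5 stand there? 81% into the stretch of the path in which the bonds change, the electronic energy at B3LYP-D3(BJ)/def2-SVP in the gas phase stands at 43.4 kcal/mol above the minimum at the reactant end of the path; H2-O4 is 1.31 Å long (bond order 0.37), H2-C2 is 1.31 Å long (0.45), C7-N5 is 2.30 Å long (0.19).

The point at 81% of that stretch is not the path's end: its energy stands 31.2 kcal/mol above the minimum at the product end of the path. The step comes out with a reaction energy of 12.2 kcal/mol at B3LYP-D3(BJ)/def2-SVP in the gas phase, in electronic energy, between the minima at the two ends of the path.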